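Start with the reactant as drawn, `CC(C)[C:1](/[CH:4]=[C:6](/C)[O:3][SiH:2](C)C)=[O:5]`. C1 carries an isopropyl group and the carbonyl oxygen O5. C6 carries a methyl group and O3, and O3 carries Si2, which holds one hydrogen and two methyl groups. C4, with its one hydrogen, links C1 and C6. In the product, `CC(C)/[C:1](=[CH:4]/[C:6](C)=[O:3])[O:5][SiH:2](C)C`, the silicon stands on O5, and C6 is a ketone carbon with its methyl group. The O5-Si2 bond forms and the O3-Si2 bond breaks. C1-C4 rises to a double bond and C6-O3 rises to a double bond, while O5-C1 drops to a single bond and C4-C6 drops to a single bond.

How high is the pass that the silicon must cross between the two oxygens? And when a chemist quotes the barrier of this one saddle point, which number is meant? To start with a clear convention: unless something else is named, an energy here is an electronic energy at ωB97M-V/def2-TZVP on geometries from B3LYP-D3(BJ)/def2-SVP in the gas phase, and a barrier is counted from the reactant at its lowest located minimum. The silicon transfer then faces a barrier in electronic energy above the reactant at its lowest located minimum at ωB97M-V/def2-TZVP//B3LYP-D3(BJ)/def2-SVP in the gas phase that comes to 6.2 kcal/mol.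

What happens to that figure as the vibrations enter? With zero-point energy, the calculation has a barrier in electronic energy with zero-point energy above the reactant at its lowest located minimum at ωB97M-V/def2-TZVP//B3LYP-D3(BJ)/def2-SVP in the gas phase that comes to 6.3 kcal/mol. Enthalpy is the next kind of energy, and for the same saddle point it brings a barrier in enthalpy above the reactant at its lowest located minimum at ωB97M-V/def2-TZVP//B3LYP-D3(BJ)/def2-SVP in the gas phase that comes to 5.6 kcal/mol. Free energy comes next, with a barrier in free energy (harmonic, 1 atm) above the reactant at its lowest located minimum at ωB97M-V/def2-TZVP//B3LYP-D3(BJ)/def2-SVP in the gas phase that comes to 7.9 kcal/mol. Treating the low modes after Grimme, the computed figure is a barrier in free energy (low modes after Grimme, 1 atm) above the reactant at its lowest located minimum at ωB97M-V/def2-TZVP//B3LYP-D3(BJ)/def2-SVP in the gas phase that comes to 7.3 kcal/mol.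

One choice remains. The standard state is the reference pressure or concentration at which every species is counted when a free energy is quoted. On the molar standard state, the harmonic treatment brings a barrier in free energy (harmonic, 1 M) above the reactant at its lowest located minimum at ωB97M-V/def2-TZVP//B3LYP-D3(BJ)/def2-SVP in the gas phase that comes to 7.9 kcal/mol. With the low modes after Grimme on that standard state, the saddle point stands at a barrier in free energy (low modes after Grimme, 1 M) above the reactant at its lowest located minimum at ωB97M-V/def2-TZVP//B3LYP-D3(BJ)/def2-SVP in the gas phase that comes to 7.3 kcal/mol.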